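Start with the two partners lying side by side, every bond still as drawn. One is `N[CH-:2][NH+:4]=[CH2:7]`: a carbon with a formal negative charge, C2, carrying an amino group, then a positively charged nitrogen, N4, and a terminal methylene carbon, C7. The other is propionitrile, `C[CH2:6][C:5]#N`, in which the methylene carbon C6 is bonded to the nitrile carbon C5. The product is `C[CH2:6][CH2:7][NH:4][CH:2](N)[C:5]#N`.

Reading product against starting materials tells what has to happen. C2-C5 forms, so the cyano group ends up on the carbon that bore the negative charge. C7-C6 forms, so the ethyl group is attached to the former methylene end. C6-C5 breaks, which means the nitrile comes apart at the bond between its ethyl group and its cyano group, and the two fragments are delivered to the two ends of the three-atom unit. C7-N4 drops to a single bond. The reacting atoms C2, N4, C7, C6 and C5 make up a ring of five at the transition state.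

That leaves several things open. How are the three bonds placed at the start of the stretch in which they change? Do they change together or one after the other? Where on the path is the top, and how high is it?

Two conventions are needed for what comes next: unless something else is named, an energy here is an electronic energy at B3LYP-D3(BJ)/def2-SVP in the gas phase, and a barrier is counted from the complex of the two partners; and the bond orders are of Wiberg's kind, in the IAO basis.

The thing to look at near the reactant end is the distance from each end of the three-atom unit to its partner carbon, and the state of the bond inside the nitrile. 1% into the stretch of the path in which the bonds change, the electronic energy at B3LYP-D3(BJ)/def2-SVP in the gas phase stands at 10.3 kcal/mol above the complex of the two partners; C2-C5 is 2.32 Å long (bond order 0.15), C7-C6 is 3.22 Å long (0.01), C6-C5 is 1.47 Å long (1.04).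

Which of the bonds changes ahead of the others? As for the new bond to the cyano carbon and the bond inside the nitrile, along the path C2-C5 changes before C6-C5. For the two new bonds, along the path C7-C6 lags behind C2-C5.

Where does the top of the path lie? In the calculation, the transition state lies at 64% of the stretch of the path in which the bonds change. The height of this saddle point comes out as a 44.6 kcal/mol barrier in electronic energy above the complex of the two partners at B3LYP-D3(BJ)/def2-SVP in the gas phase. A single-point energy on the same geometry yields a 45.2 kcal/mol barrier in electronic energy above the complex of the two partners at ωB97M-V/def2-TZVP//B3LYP-D3(BJ)/def2-SVP in the gas phase.

Beyond the top, the atom to watch is C6, the carbon of the ethyl group that is handed from C5 to C7. How do its two contacts stand on the product side of the saddle point, and what has become of the bond at C2? 76% into the stretch of the path in which the bonds change, the electronic energy at B3LYP-D3(BJ)/def2-SVP in the gas phase stands at 38.3 kcal/mol above the complex of the two partners; C2-C5 is 1.53 Å long (bond order 0.92), C7-C6 is 2.28 Å long (0.57), C6-C5 is 2.15 Å long (0.27).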